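Question: for the hydrogen shift `Clc1ccccc1[CH2:6]/[CH:7]=[CH:1]\[CH:8]=[CH2:2]>>Clc1ccccc1/[CH:6]=[CH:7]\[CH:1]=[CH:8]/[CH3:2]`, what does "the barrier" mean, and which numbers can rightly carry that name?

Answer. Start with the structures as drawn. In the reactant `[CH2:2]=[CH:8]/[CH:1]=[CH:7]\[CH2:6]c1ccccc1Cl`, C6 is a methylene carbon that bears H6 and sits between two groups: the benzene ring, which carries a chlorine atom on the ring carbon next to the point of attachment, and the chain C7, C1, C8, C2. In that chain C7-C1 and C8-C2 are drawn as double bonds, and C2 is an unsubstituted methylene end. In the product `[CH3:2]/[CH:8]=[CH:1]\[CH:7]=[CH:6]/c1ccccc1Cl`, the former H6 is found on C2, which has become a methyl group. H6-C6 breaks and H6-C2 forms. C6-C7 rises to a double bond, and so does C1-C8. C7-C1 drops to a single bond, and C8-C2 does likewise. The new diene is joined directly to the ring through C6.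

There is one saddle point for all this. How high does it lie, in which kind of energy, and counted from where?

A convention comes before any figure: the level is ωB97M-V/def2-TZVP//B3LYP-D3(BJ)/def2-SVP in the gas phase and the energies are given in electronic energy, unless something else is named; a barrier is counted from the reactant at its lowest located minimum. Under that convention the calculation gives a barrier of 37.7 kcal/mol in electronic energy above the reactant at its lowest located minimum at ωB97M-V/def2-TZVP//B3LYP-D3(BJ)/def2-SVP in the gas phase.

Now the kind of energy. Zero-point energy is the vibrational energy that a molecule keeps even in its lowest vibrational state. With this term included, the same saddle point shows a barrier of 34.6 kcal/mol in electronic energy with zero-point energy above the reactant at its lowest located minimum at ωB97M-V/def2-TZVP//B3LYP-D3(BJ)/def2-SVP in the gas phase. Thermal terms come next, and going from electronic energy to enthalpy at B3LYP-D3(BJ)/def2-SVP in the gas phase lowers the barrier, counted from the reactant at its lowest located minimum, by 3.7 kcal/mol. As enthalpy the result is a barrier of 33.9 kcal/mol in enthalpy above the reactant at its lowest located minimum at ωB97M-V/def2-TZVP//B3LYP-D3(BJ)/def2-SVP in the gas phase. The step to the harmonic free energy yields a barrier of 35.6 kcal/mol in free energy (harmonic, 1 atm) above the reactant at its lowest located minimum at ωB97M-V/def2-TZVP//B3LYP-D3(BJ)/def2-SVP in the gas phase. Treating the low modes after Grimme leaves a barrier of 35.4 kcal/mol in free energy (low modes after Grimme, 1 atm) above the reactant at its lowest located minimum at ωB97M-V/def2-TZVP//B3LYP-D3(BJ)/def2-SVP in the gas phase.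

Then the starting point of the count. The reactant is a single molecule, yet the path from the saddle point ends in a minimum of its own. Counted from there, the computed value is a barrier of 35.7 kcal/mol in electronic energy above the minimum at the reactant end of the path at ωB97M-V/def2-TZVP//B3LYP-D3(BJ)/def2-SVP in the gas phase.

What remains is the standard state. For this last variant the optimised structures lead to a barrier of 35.4 kcal/mol in free energy (low modes after Grimme, 1 M) above the reactant at its lowest located minimum at ωB97M-V/def2-TZVP//B3LYP-D3(BJ)/def2-SVP in the gas phase.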